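One bond has to form and two have to break in `COC(OC)[C:2](C)(C)[C:5](=[O:3])[N-:9][Br:1]>>COC(OC)[C:2](C)(C)[N:9]=[C:5]=[O:3].[Br-:1]`: C2-N9 forms, while C2-C5 and N9-Br1 break. As drawn, from left to right, this step is a Hofmann rearrangement of an N-haloamide anion to an isocyanate and a halide ion. The anion `COC(OC)[C:2](C)(C)[C:5](=[O:3])[N-:9][Br:1]` carries its negative formal charge on N9, which also holds Br1. C5 is a carbonyl carbon joined to O3 and to C2, and C2 bears two methyl groups and a dimethoxymethyl group. Read as drawn, C2 ends up on N9, with all three of these groups still attached, and Br1 departs as an ion. C5-N9 rises to a double bond, and the product `COC(OC)[C:2](C)(C)[N:9]=[C:5]=[O:3]` has N9, C5 and O3 in a chain joined by two double bonds.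

How high is the barrier between these two ends? Is it one number at all, once the kind of energy has to be named? Which way does each change of kind move it, and by how much?

Throughout, unless the sentence names something else, read every energy as electronic energy at ωB97M-V/def2-TZVP on geometries from B3LYP-D3(BJ)/ma-def2-SVP (with p functions on hydrogen) in a conductor-like polarizable continuum model of water and every barrier as measured from the reactant at its lowest located minimum; the geometries were optimised in that medium too. The calculation places the saddle point at a 21.6 kcal/mol barrier above the reactant at its lowest located minimum, in electronic energy at ωB97M-V/def2-TZVP//B3LYP-D3(BJ)/ma-def2-SVP (with p functions on hydrogen) in a conductor-like polarizable continuum model of water.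

The first correction to the bare electronic energy is the zero-point term. It gives a 20.0 kcal/mol barrier above the reactant at its lowest located minimum, in electronic energy with zero-point energy at ωB97M-V/def2-TZVP//B3LYP-D3(BJ)/ma-def2-SVP (with p functions on hydrogen) in a conductor-like polarizable continuum model of water. Seen as a shift, at B3LYP-D3(BJ)/ma-def2-SVP (with p functions on hydrogen) in a conductor-like polarizable continuum model of water, electronic energy with zero-point energy in place of electronic energy lowers the barrier, counted from the reactant at its lowest located minimum, by 1.6 kcal/mol.

Thermal terms lead on to enthalpy. Here the climb comes out as a 20.3 kcal/mol barrier above the reactant at its lowest located minimum, in enthalpy at ωB97M-V/def2-TZVP//B3LYP-D3(BJ)/ma-def2-SVP (with p functions on hydrogen) in a conductor-like polarizable continuum model of water. As a shift of its own, at B3LYP-D3(BJ)/ma-def2-SVP (with p functions on hydrogen) in a conductor-like polarizable continuum model of water, enthalpy in place of electronic energy lowers the barrier, counted from the reactant at its lowest located minimum, by 1.3 kcal/mol.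

The next quantity is the one that transition-state theory ties to a rate constant, taken as the difference between the saddle point and the reactant at a stated temperature and standard state. For this step the saddle point stands at a 19.3 kcal/mol barrier above the reactant at its lowest located minimum, in free energy (harmonic, 1 atm) at ωB97M-V/def2-TZVP//B3LYP-D3(BJ)/ma-def2-SVP (with p functions on hydrogen) in a conductor-like polarizable continuum model of water. Read as a shift, at B3LYP-D3(BJ)/ma-def2-SVP (with p functions on hydrogen) in a conductor-like polarizable continuum model of water, free energy (harmonic, 1 atm) in place of electronic energy lowers the barrier, counted from the reactant at its lowest located minimum, by 2.3 kcal/mol.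

The low vibrational modes allow a further choice of treatment. The treatment after Grimme brings a 19.5 kcal/mol barrier above the reactant at its lowest located minimum, in free energy (low modes after Grimme, 1 atm) at ωB97M-V/def2-TZVP//B3LYP-D3(BJ)/ma-def2-SVP (with p functions on hydrogen) in a conductor-like polarizable continuum model of water. The matching shift is a clause of its own: at B3LYP-D3(BJ)/ma-def2-SVP (with p functions on hydrogen) in a conductor-like polarizable continuum model of water, free energy (low modes after Grimme, 1 atm) in place of electronic energy lowers the barrier, counted from the reactant at its lowest located minimum, by 2.1 kcal/mol.

The standard state is the remaining choice. On the molar standard state, the harmonic treatment gives a 19.3 kcal/mol barrier above the reactant at its lowest located minimum, in free energy (harmonic, 1 M) at ωB97M-V/def2-TZVP//B3LYP-D3(BJ)/ma-def2-SVP (with p functions on hydrogen) in a conductor-like polarizable continuum model of water, and the treatment after Grimme gives a 19.5 kcal/mol barrier above the reactant at its lowest located minimum, in free energy (low modes after Grimme, 1 M) at ωB97M-V/def2-TZVP//B3LYP-D3(BJ)/ma-def2-SVP (with p functions on hydrogen) in a conductor-like polarizable continuum model of water.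

What remains is where the step leads, to `COC(OC)C(C)(C)N=C=O` and `[Br-]`. The path shows a reaction energy of -47.8 kcal/mol between the minima at the two ends of the path, in electronic energy at B3LYP-D3(BJ)/ma-def2-SVP (with p functions on hydrogen) in a conductor-like polarizable continuum model of water. It also shows a reaction energy of -45.5 kcal/mol between the minima at the two ends of the path, in electronic energy at ωB97M-V/def2-TZVP//B3LYP-D3(BJ)/ma-def2-SVP (with p functions on hydrogen) in a conductor-like polarizable continuum model of water.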